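`CC(=O)[C:4](C)=[N+:3]=[N-:8].COC[N:2]=[CH2:5]`

Do C4-C5 and N8-N2 have to be made in `CC(=O)[C:4](C)=[N+:3]=[N-:8].COC[N:2]=[CH2:5]>>COC[N:2]1[N:8]=[N:3][C@:4](C)(C(C)=O)[CH2:5]1`, and what has to be broken?

The step drawn here, read from left to right, is a 1,3-dipolar cycloaddition of a diazo compound to an imine.

Yes, both of those bonds have to be made, so let us take the step atom by atom. Two bonds form: C4-C5 joins the diazo carbon to the methylene end of the imine, and N8-N2 joins the terminal nitrogen of the diazo group to the imine nitrogen. No bond is broken outright. C4-N3 drops to a single bond, and C5-N2 drops to a single bond.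

The first molecule on the left is `CC(=O)[C:4](C)=[N+:3]=[N-:8]`. Its C4 carries a methyl group and an acetyl group and is doubly bonded to N3, which has the formal positive charge, while N8 at the end of the chain has the formal negative charge. Its partner, `[CH2:5]=[N:2]COC`, is a neutral imine: C5 has two hydrogens, and N2 bears a methoxymethyl group.

On the right stands one molecule, `COC[N:2]1[CH2:5][C@@:4](C)(C(C)=O)[N:3]=[N:8]1`, with no formal charges and a five-membered ring of three nitrogens and two carbons. In that ring, N3 and N8 share a double bond. C4 has four different neighbours, namely the methyl group, the acetyl group, N3 and C5, and it is drawn with one definite configuration.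

The energies are electronic, in the gas phase; both levels are run on one set of geometries, from B3LYP-D3(BJ)/def2-SVP; by reaction energy is meant the difference between the separate, relaxed molecules of the two sides. From B3LYP/def2-SVP to B3LYP-D3(BJ)/def2-SVP this step's reaction energy goes from -16.6 kcal/mol to -24.6 kcal/mol: the reaction energy shifts by -8.0 kcal/mol. Among the 68 steps counted for this class, shifts run from -9.2 kcal/mol to -6.0 kcal/mol in eight cases of ten, with a median of -7.8 kcal/mol; this step is among those counted and lies inside that span. For a further step of this class, take 7.8 kcal/mol off its reaction energy at B3LYP/def2-SVP to estimate the one at B3LYP-D3(BJ)/def2-SVP, with a margin of 1.8 kcal/mol, that span's farthest reach from its median; the margin is on the shift between the two levels alone, not on how accurate either level is. Worked on this step, -16.6 kcal/mol less 7.8 kcal/mol makes -24.4 kcal/mol; the calculation at B3LYP-D3(BJ)/def2-SVP has -24.6 kcal/mol; the difference, 0.2 kcal/mol, is inside the margin.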